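Question: which bonds change between which atoms in the step below, and what barrier does the step carry? The reaction as drawn is `[CH3:5][OH:4].c1ccc(/[N:7]=[CH:1]/c2ccncc2)cc1>>[CH2:5]=[O:4].c1ccc([NH:7][CH2:1]c2ccncc2)cc1`. The step drawn here, read from left to right, is an uncatalysed transfer of two hydrogens from an alcohol to an imine.

On the left stands methanol, `[CH3:5][OH:4]`. Its carbon C5 bears three hydrogens, one of them H5, and is joined to the oxygen O4, which bears H4. C5 and O4 are the only atoms in methanol apart from its hydrogens, and the molecule has no ring. Beside it stands the imine `[CH:1](=[N:7]\c1ccccc1)/c1ccncc1`. The imine carbon C1 bears one hydrogen and a pyridine ring, attached through the ring carbon opposite the ring nitrogen. C1 is double-bonded to N7, and N7 carries a phenyl ring and no hydrogen, so each end of the carbon-nitrogen double bond bears one six-membered ring. Both molecules are drawn neutral, with no formal charge on any atom.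

The reacting atoms are C5, O4, H5 and H4 of the alcohol and C1 and N7 of the imine. H5 passes from carbon to carbon: H5-C5 breaks and H5-C1 forms. H4 passes from oxygen to nitrogen: O4-H4 breaks and H4-N7 forms. C5-O4 rises to a double bond, and C1-N7 drops to a single bond. The products are formaldehyde, `[CH2:5]=[O:4]`, in which C5 bears two hydrogens and O4 bears none, and the secondary amine `c1ccc([NH:7][CH2:1]c2ccncc2)cc1`, in which C1 now bears two hydrogens beside the pyridine ring and N7 bears the former H4 beside the phenyl ring.

Counted from the separated molecules: electronic energies, gas phase, geometries from B3LYP-D3(BJ)/def2-SVP throughout. This step's barrier reads 19.9 kcal/mol at B3LYP-D3(BJ)/def2-SVP and 30.5 kcal/mol at ωB97M-V/def2-TZVP, a move by +10.6 kcal/mol. The 50 steps of its class computed alike show +10.6 kcal/mol in the median for that change, eight of ten between +10.3 kcal/mol and +12.3 kcal/mol: this step lies inside that span. Add the class's median to a barrier at B3LYP-D3(BJ)/def2-SVP: in eight of ten or more of these steps the sum lay within 1.7 kcal/mol of the barrier at ωB97M-V/def2-TZVP; on a next step of the class allow for as much. For this step the sum is 30.5 kcal/mol and the barrier at ωB97M-V/def2-TZVP 30.5 kcal/mol: 0.0 kcal/mol apart, within the allowance; taken as it is, the barrier at B3LYP-D3(BJ)/def2-SVP misses that at ωB97M-V/def2-TZVP by 10.6 kcal/mol; this step is itself among the 50 steps counted.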